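Student: how high is the barrier when these two molecules close to a ring, and what does the transition state look like?

Let us begin the way somebody without a computer begins, with the structures, and follow a forecaster who saw nothing else. The forecaster thought at once of a cycloaddition in which a chain of four carbons would close onto the two carbons of a triple bond. Before we follow that thought, the names. In what follows, partner A is `[CH2:1]=[CH:4]/[CH:8]=[CH:7]/OC`, which bears C1, C4, C7 and C8, and partner B is `[CH:2]#[C:9]C#N`, which bears C2 and C9. As drawn, the chain of partner A runs from C1 through C4 and C8 to C7, and C7 bears the methoxy group. In partner B, C9 bears the cyano group and C2 bears only a hydrogen. The whole change is `CO/[CH:7]=[CH:8]/[CH:4]=[CH2:1].N#C[C:9]#[CH:2]>>CO[C@H:7]1[CH:8]=[CH:4][CH2:1][CH:2]=[C:9]1C#N`. Two bonds form, C1-C2 and C7-C9, and the product is a six-membered ring in which the methoxy carbon and the cyano carbon are neighbours.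

Now the reasoning. The forecaster reasoned that the methoxy group would push electron density into the chain and gather it at the far end, C1. It reasoned likewise that the cyano group would pull density out of the triple bond and leave C2 as the carbon readiest to accept it. To the forecaster the two ends that meet should therefore be a matched pair, and such a pairing should bring the barrier below that of an unsubstituted pair. The forecaster thought also that a triple bond would react somewhat less readily than a double bond, so it expected a barrier of middling height. On geometry, the forecaster argued that C1-C2 should form ahead of the other bond and should be the shorter contact at the saddle point. It expected C7-C9, between the two substituted carbons, to trail and to stay the longer one. Since one bond would be only partly made, the other still long, and the reaction should release much energy, the forecaster concluded that the transition state would lie early on the path.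

So much for what can be thought out from the drawings. Now the computed geometry, bond by bond. At the saddle point the reacting atoms form a ring of six atoms. The optimised structure has C1-C2 measuring 2.05 Å at the transition state. On this distance, the forecast of 2.15 Å for C1-C2 came out 0.10 Å too long, which counts as a hit. For orientation, the finished bond is C1-C2 measuring 1.49 Å at the product end of the path. The other contact is the one between the methoxy carbon and the cyano carbon, and the saddle point shows C7-C9 measuring 2.71 Å at the transition state. The forecast of 2.55 Å for C7-C9 came out 0.16 Å too short.

Lengths are one way of asking how far a bond has come; bond orders are another. A word on terms: bond orders are Wiberg bond orders in the IAO basis and charges are IAO charges, at B3LYP-D3(BJ)/def2-SVP. Counted this way, C1-C2 has covered 40% of the way to its product bond order at the transition state, and C7-C9 has covered 13% of the way to its product bond order. Putting both in one figure, on average the two forming bonds stand at 26% of their change in bond order. As to where the saddle point sits on the path, the blind forecast that the transition state would be early holds: the saddle point is early.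

You may also ask whether electrons move between the two molecules on the way. In the calculation, partner A has given up 0.23 e of charge at the transition state, and partner B has taken up 0.23 e of charge at the transition state. The frontier orbitals give the direction of this flow its background: the gap from the HOMO of partner A to the LUMO of partner B at B3LYP-D3(BJ)/def2-SVP, 4.0 eV, is smaller than the gap from the HOMO of partner B to the LUMO of partner A at B3LYP-D3(BJ)/def2-SVP, 8.1 eV.

That leaves your first question, the height. The convention comes before the number: the level is ωB97X-D/def2-TZVP//B3LYP-D3(BJ)/def2-SVP in the gas phase and the energies are given in electronic energy, unless something else is named; a barrier is counted from the separated molecules. The reaction as a whole comes with a -61.8 kcal/mol reaction energy in electronic energy between the separate, relaxed molecules of the two sides at ωB97X-D/def2-TZVP//B3LYP-D3(BJ)/def2-SVP in the gas phase. The climb to the saddle point comes out as a 16.7 kcal/mol barrier in electronic energy above the separated molecules at ωB97X-D/def2-TZVP//B3LYP-D3(BJ)/def2-SVP in the gas phase. Regarding that height, the blind forecast of 15.0 kcal/mol for the barrier in electronic energy above the separated molecules at ωB97X-D/def2-TZVP//B3LYP-D3(BJ)/def2-SVP in the gas phase came out 1.7 kcal/mol too low, which counts as a hit.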